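`C[C:8]1=[C:1](c2cccc(C(F)(F)F)c2)[CH2:5][C:3](=O)[O:2][CH2:7]1`

The ring here carries its groups on the double bond. C8 holds a methyl group, and its double-bond partner C1 holds a phenyl ring with a trifluoromethyl group in the meta position. Next to C1 stands the methylene carbon C5, which is bonded to the carbonyl carbon C3. Next to C8 stands the methylene carbon C7, which is bonded to the ring oxygen O2. O2 is bonded to C3 as well, and this closes a six-membered ring with the ester group built into it.

Written out, the reaction is `C[C:8]1=[C:1](c2cccc(C(F)(F)F)c2)[CH2:5][C:3](=O)[O:2][CH2:7]1>>C[C:8]([C:1](c1cccc(C(F)(F)F)c1)=[CH2:5])=[CH2:7].O=[C:3]=[O:2]`.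

Two bonds of the ring break: C5-C3 and C7-O2. C3 and O2 leave as carbon dioxide, and O2-C3 rises to a double bond. In the carbon chain that stays behind, C5-C1 rises to a double bond, C8-C7 rises to a double bond, and C1-C8 drops to a single bond. The methyl group and the aryl ring stay where they were, now on the two inner carbons of the diene.

The step drawn here, read from left to right, is a retro-hetero-Diels-Alder loss of carbon dioxide from a 3,6-dihydro-2-pyranone to a diene.

How high is the barrier to this step? How much does that number shift from one level to the next? And what energy separates the two sides of the equation?

The saddle point and the minima on both sides were optimised at B3LYP-D3(BJ)/def2-SVP, and each further level is a single point on those structures. Energies are given in electronic energy at B3LYP-D3(BJ)/def2-SVP in the gas phase, unless something else is named, and a barrier is counted from the reactant at its lowest located minimum.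

For the ring opening as drawn, the calculation finds a barrier of 38.4 kcal/mol in electronic energy above the reactant at its lowest located minimum at B3LYP-D3(BJ)/def2-SVP in the gas phase. Beside it stands a reaction energy in electronic energy between the separate, relaxed molecules of the two sides at B3LYP-D3(BJ)/def2-SVP in the gas phase that comes to 4.1 kcal/mol.

The next level keeps the B3LYP-D3(BJ) name and swaps the basis set. Here the step has a barrier of 36.9 kcal/mol in electronic energy above the reactant at its lowest located minimum at B3LYP-D3(BJ)/6-31G(d)//B3LYP-D3(BJ)/def2-SVP in the gas phase. In electronic energy in the gas phase, the change from B3LYP-D3(BJ)/def2-SVP to B3LYP-D3(BJ)/6-31G(d)//B3LYP-D3(BJ)/def2-SVP lowers the barrier, counted from the reactant at its lowest located minimum, by 1.5 kcal/mol. The two sides of the equation are then separated by a reaction energy in electronic energy between the separate, relaxed molecules of the two sides at B3LYP-D3(BJ)/6-31G(d)//B3LYP-D3(BJ)/def2-SVP in the gas phase that comes to 4.7 kcal/mol.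

The last level changes both parts of the name. What becomes of the barrier there? On the same geometries, the step has a barrier of 41.6 kcal/mol in electronic energy above the reactant at its lowest located minimum at PBE0-D3(BJ)/def2-TZVP//B3LYP-D3(BJ)/def2-SVP in the gas phase. The two sides of the equation are then separated by a reaction energy in electronic energy between the separate, relaxed molecules of the two sides at PBE0-D3(BJ)/def2-TZVP//B3LYP-D3(BJ)/def2-SVP in the gas phase that comes to 6.1 kcal/mol. In electronic energy in the gas phase, the change from B3LYP-D3(BJ)/def2-SVP to PBE0-D3(BJ)/def2-TZVP//B3LYP-D3(BJ)/def2-SVP raises the barrier, counted from the reactant at its lowest located minimum, by 3.2 kcal/mol.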